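I start with `CC/[CH:3]=[CH:6]/[CH2:7][O:5][C:8](OC)=[CH2:4]` and look at what sits on the reacting atoms. C8 carries a methoxy group and the terminal methylene C4. O5 links C8 to the methylene C7. C3 bears an ethyl group. The target is `CC[C@@H:3]([CH2:4][C:8](OC)=[O:5])[CH:6]=[CH2:7]`. So C4-C3 forms and O5-C7 breaks. C8-O5 rises to a double bond, and so does C7-C6. C4-C8 drops to a single bond, and so does C6-C3. The reacting atoms form a ring of six atoms at the transition state, and its shape is a boat.

What would one expect from the structures alone? The forecaster reasoned that the methoxy group on C8 should ease the rearrangement. It reasoned that the boat should cost extra over the chair, since overlap across the two changing bonds should be poorer. For the reaction energy, the forecaster expected a strong release from trading the enol ether double bond for an ester carbonyl. It thought that swapping the internal alkene for a terminal vinyl group would take some of that back.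

Now I need an energy, and I fix the convention: what follows is electronic energy at ωB97M-V/def2-TZVP on geometries from B3LYP-D3(BJ)/def2-SVP in the gas phase wherever nothing else is named, with each barrier counted from the reactant at its lowest located minimum. For the saddle point I get a barrier in electronic energy above the reactant at its lowest located minimum at ωB97M-V/def2-TZVP//B3LYP-D3(BJ)/def2-SVP in the gas phase that comes to 27.2 kcal/mol. On the height, the blind forecast of 31.0 kcal/mol for the barrier in electronic energy above the reactant at its lowest located minimum at ωB97M-V/def2-TZVP//B3LYP-D3(BJ)/def2-SVP in the gas phase came out 3.8 kcal/mol too high. The far side of the step gives a reaction energy in electronic energy between the separate, relaxed molecules of the two sides at ωB97M-V/def2-TZVP//B3LYP-D3(BJ)/def2-SVP in the gas phase that comes to -35.0 kcal/mol. The blind forecast of -22.0 kcal/mol for the reaction energy in electronic energy between the separate, relaxed molecules of the two sides at ωB97M-V/def2-TZVP//B3LYP-D3(BJ)/def2-SVP in the gas phase came out 13.0 kcal/mol too high.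

Next I change the kind of energy, one move at a time. With zero-point energy I have a barrier in electronic energy with zero-point energy above the reactant at its lowest located minimum at ωB97M-V/def2-TZVP//B3LYP-D3(BJ)/def2-SVP in the gas phase that comes to 25.6 kcal/mol. The enthalpy of activation is the enthalpy of the saddle point minus that of the reactant, thermal terms included. Here it is a barrier in enthalpy above the reactant at its lowest located minimum at ωB97M-V/def2-TZVP//B3LYP-D3(BJ)/def2-SVP in the gas phase that comes to 25.4 kcal/mol. Then comes a barrier in free energy (harmonic, 1 atm) above the reactant at its lowest located minimum at ωB97M-V/def2-TZVP//B3LYP-D3(BJ)/def2-SVP in the gas phase that comes to 26.4 kcal/mol. Treating the low modes differently gives a barrier in free energy (low modes after Grimme, 1 atm) above the reactant at its lowest located minimum at ωB97M-V/def2-TZVP//B3LYP-D3(BJ)/def2-SVP in the gas phase that comes to 25.9 kcal/mol. At the other standard state I find a barrier in free energy (low modes after Grimme, 1 M) above the reactant at its lowest located minimum at ωB97M-V/def2-TZVP//B3LYP-D3(BJ)/def2-SVP in the gas phase that comes to 25.9 kcal/mol.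

Last, I keep the geometries and vary the level: on the geometries optimised at B3LYP-D3(BJ)/def2-SVP, the saddle point's and those of the minima on both sides, the barrier in electronic energy above the reactant at its lowest located minimum in the gas phase comes to 22.0 kcal/mol at B3LYP-D3(BJ)/def2-SVP, 27.8 kcal/mol at M06-2X/6-311+G(d,p), 23.8 kcal/mol at PBE0-D3(BJ)/def2-TZVP, 26.3 kcal/mol at ωB97X-D/6-311+G(d,p) and 27.2 kcal/mol at ωB97M-V/def2-TZVP. Against the geometry's own level, in electronic energy in the gas phase, the change from B3LYP-D3(BJ)/def2-SVP to M06-2X/6-311+G(d,p)//B3LYP-D3(BJ)/def2-SVP raises the barrier, counted from the reactant at its lowest located minimum, by 5.8 kcal/mol. Likewise, in electronic energy in the gas phase, the change from B3LYP-D3(BJ)/def2-SVP to ωB97X-D/6-311+G(d,p)//B3LYP-D3(BJ)/def2-SVP raises the barrier, counted from the reactant at its lowest located minimum, by 4.3 kcal/mol. And finally, in electronic energy in the gas phase, the change from B3LYP-D3(BJ)/def2-SVP to PBE0-D3(BJ)/def2-TZVP//B3LYP-D3(BJ)/def2-SVP raises the barrier, counted from the reactant at its lowest located minimum, by 1.8 kcal/mol.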